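On seeing the open chain, the forecaster thought of a four-electron ring closure in which the two ends of the chain would meet. We put the reaction on the board as `O/[CH:7]=[CH:9]/[N:6]=[O:8]>>O[CH:7]1[O:8][N:6]=[CH:9]1`. The reactant `O/[CH:7]=[CH:9]/[N:6]=[O:8]` is a chain of four reacting atoms, O8, N6, C9 and C7, with a hydroxy group on C7. In the product `O[CH:7]1[O:8][N:6]=[CH:9]1` those four atoms make a ring. C7-O8 forms. C7-C9 drops to a single bond, C9-N6 rises to a double bond, and N6-O8 drops to a single bond.

The forecaster reasoned that the closure would trade the delocalisation of the open chain for a small ring and one new sigma bond. It reasoned that this trade should cost energy, so that the transition state would lie toward the product side. The forecaster pictured the ring as largely made at that point. For the barrier, the forecaster argued that an all-carbon closure of this kind would be demanding. It thought that the nitrogen-oxygen pair should weaken the pi bonding that has to be given up, and that the hydroxy group on C7 should help the closure. The barrier was expected to stay well under the all-carbon case. For the new bond, the forecaster reasoned that a product-like transition state should show a carbon-oxygen contact inside van der Waals distance, and that this contact would still fall short of a complete bond.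

Now we turn to what the calculation gives, starting with geometry. The path has a single stage, and the saddle point has a single imaginary frequency of 381i cm-1. There the calculation gives a C7-O8 distance of 2.06 Å at the transition state, and the closed ring has a C7-O8 distance of 1.47 Å at the product end of the path.

How far along are the bonds? A word on definitions: the charges are IAO charges and the bond orders are of Wiberg's kind, in the IAO basis, at B3LYP-D3(BJ)/def2-SVP. The calculation gives a bond order of 0.43 for C7-O8 at the transition state, and C7-O8 has made 43% of its change in bond order. Around the rest of the ring we find a bond order of 1.19 for C7-C9, a bond order of 1.56 for C9-N6 and a bond order of 1.38 for N6-O8. For the two ends that meet, the calculation gives C7 with a charge of 0.14 e at the reactant end of the path and O8 with a charge of -0.30 e. At the saddle point we have C7 with a charge of 0.19 e at the transition state and O8 with a charge of -0.35 e.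

Then the energies, with the convention stated once: unless something else is named, an energy here is an electronic energy at ωB97M-V/def2-TZVP on geometries from B3LYP-D3(BJ)/def2-SVP in the gas phase, and a barrier is counted from the minimum at the reactant end of the path. The calculation gives a barrier of 22.5 kcal/mol in electronic energy above the minimum at the reactant end of the path at ωB97M-V/def2-TZVP//B3LYP-D3(BJ)/def2-SVP in the gas phase. For the step as a whole it gives a reaction energy of -3.6 kcal/mol in electronic energy between the minima at the two ends of the path at ωB97M-V/def2-TZVP//B3LYP-D3(BJ)/def2-SVP in the gas phase. At this level and between these minima, the forecaster's guess that the closure would cost energy does not hold.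

We go through the list item by item. On the place of the saddle point along the path: the blind forecast that the transition state would be late does not hold: this is a central transition state. On the new bond: the blind forecast of 1.90 Å for C7-O8 at the transition state came out 0.16 Å too short. On the height of the climb: the blind forecast of 29.0 kcal/mol for the barrier in electronic energy above the minimum at the reactant end of the path at ωB97M-V/def2-TZVP//B3LYP-D3(BJ)/def2-SVP in the gas phase came out 6.5 kcal/mol too high.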